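A: Here is the step as drawn: `Cn1cncc1C(=O)NC[C@H]1OC[C@@:8](CNC(=O)c2ccccc2)([O:3][C:4](C)=[O:6])[C@@H:9]1O>>C[C:4]([OH:6])=[O:3].Cn1cncc1C(=O)NC[C@H]1OC[C:8](CNC(=O)c2ccccc2)=[C:9]1O`. O6-H9 has to form, and O3-C8 and C9-H9 have to break. This is a loss of acetic acid from an acetate.

B: What sits on the reacting atoms?

A: C8 carries the acetate through O3, and also a methylene linked to an amide nitrogen whose carbonyl bears a phenyl ring. C9, its neighbour, carries H9 and a hydroxyl group. The ring that holds both of these carbons in the reactant has one oxygen among its members. That ring is five-membered.

B: And the acetate itself?

A: O6 is its carbonyl oxygen, and O3 is the oxygen bonded to C8. In the acetic acid, the former H9 is bonded to O6, C4-O6 becomes single and C4-O3 rises to a double bond. In the other product, C8-C9 becomes double, and C9 keeps its hydroxyl group.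

B: How long are the three bonds at the saddle point?

A: The saddle point shows lengths of 1.45 Å for O6-H9 and 2.17 Å for O3-C8 and 1.24 Å for C9-H9 in the transition state. Beside them stand O3-C8 measuring 1.46 Å at the reactant end and C9-H9 measuring 1.09 Å at the path's reactant end. For the forming bond, the counterpart is O6-H9 measuring 0.98 Å at the end of the path.

B: How far has each of the three changed?

A: Here, Wiberg bond orders come from GFN2-xTB. The calculation finds an O6-H9 bond order of 0.26 in the transition structure, an O3-C8 bond order of 0.21 and a C9-H9 bond order of 0.52.

B: And the bonds around C4, and the ring bond C8-C9?

A: Around C4 stand a C4-O6 bond order of 1.41 and a C4-O3 bond order of 1.49. The ring bond shows a C8-C9 bond order of 1.28.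

B: What is the barrier?

A: For the energies, barriers start from the reactant-side minimum, in gas-phase free energy (298 K and 1 atm, low modes after Grimme). Behind both geometries and energies stands OrbMol v2, which is a neural network potential. The potential approximates ωB97M-V in def2-TZVPD. A small network taught on like steps at the potential's target DFT level corrected each electronic energy. This step has a barrier that comes to 37.5 kcal/mol. The barrier rests on one initial conformer.

B: And the products?

A: The step closes with an energy of reaction of -10.5 kcal/mol between the minima at either end, the products lying together as one complex. The drawing leaves out a hydrogen bond from a hydrogen on nitrogen to O6, present at the transition state. The drawing leaves out a hydrogen bond from another hydrogen on nitrogen to O6, present at the start. Thermal terms stem from the potential without the correction.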